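Start with what sits on the reacting atoms in `C[C:10](CO)=[CH2:4].CC(C)[C:6](=[O:2])[O:9][OH:8]>>C[C@:10]1(CO)[CH2:4][O:8]1.CC(C)[C:6]([OH:2])=[O:9]`. In the first molecule, C10 carries a methyl group and a hydroxymethyl group, and its double-bond partner C4 is a methylene end. In the second, C6 carries an isopropyl group, O2 is its carbonyl oxygen, and O9 links C6 to O8, which holds H8. What has to change? C4-O8 and C10-O8 form, H8-O2 forms, and O8-H8 and O8-O9 break. C4-C10 drops to a single bond, C6-O2 drops to a single bond, and O9-C6 rises to a double bond. And what do you get? One product carries a three-membered ring of two carbons and one oxygen, and the other is a carboxylic acid.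

As drawn, from left to right, this step is an epoxidation of an alkene by a peracid (the Prilezhaev reaction).

The saddle point and the minima on both sides were optimised at B3LYP-D3(BJ)/def2-SVP, and every other level you meet today is a single point on those structures. So what is open? How far does the barrier shift when you keep the structures and change the level? Which way does each shift go? And what barrier does each level give?

For what comes now, energies are given in electronic energy at B3LYP-D3(BJ)/def2-SVP in the gas phase and a barrier is counted from the separated molecules, unless something else is named.

Take the shifts before the barriers. Begin with the level that keeps the basis set of the geometry's own level: in electronic energy in the gas phase, the change from B3LYP-D3(BJ)/def2-SVP to B3LYP/def2-SVP//B3LYP-D3(BJ)/def2-SVP raises the barrier, counted from the separated molecules, by 4.9 kcal/mol. Next comes a level with another functional and another basis set: in electronic energy in the gas phase, the change from B3LYP-D3(BJ)/def2-SVP to M06-2X/6-311+G(d,p)//B3LYP-D3(BJ)/def2-SVP raises the barrier, counted from the separated molecules, by 14.7 kcal/mol. The last level again brings another functional and another basis set: in electronic energy in the gas phase, the change from B3LYP-D3(BJ)/def2-SVP to ωB97M-V/def2-TZVP//B3LYP-D3(BJ)/def2-SVP raises the barrier, counted from the separated molecules, by 13.5 kcal/mol.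

Now, what are the barriers themselves? The starting point is a barrier of 6.6 kcal/mol at B3LYP-D3(BJ)/def2-SVP in the gas phase, in electronic energy, above the separated molecules. Next in the row stands a barrier of 11.5 kcal/mol at B3LYP/def2-SVP//B3LYP-D3(BJ)/def2-SVP in the gas phase, in electronic energy, above the separated molecules. The third entry is a barrier of 21.3 kcal/mol at M06-2X/6-311+G(d,p)//B3LYP-D3(BJ)/def2-SVP in the gas phase, in electronic energy, above the separated molecules. The row closes with a barrier of 20.1 kcal/mol at ωB97M-V/def2-TZVP//B3LYP-D3(BJ)/def2-SVP in the gas phase, in electronic energy, above the separated molecules.

What about the two ends of the step, taken in the same order of levels? The calculation assigns the step a -51.9 kcal/mol reaction energy at B3LYP-D3(BJ)/def2-SVP in the gas phase, in electronic energy, between the separate, relaxed molecules of the two sides. Beside it stands a -51.9 kcal/mol reaction energy at B3LYP/def2-SVP//B3LYP-D3(BJ)/def2-SVP in the gas phase, in electronic energy, between the separate, relaxed molecules of the two sides. Then comes a -58.2 kcal/mol reaction energy at M06-2X/6-311+G(d,p)//B3LYP-D3(BJ)/def2-SVP in the gas phase, in electronic energy, between the separate, relaxed molecules of the two sides. The final value is a -53.0 kcal/mol reaction energy at ωB97M-V/def2-TZVP//B3LYP-D3(BJ)/def2-SVP in the gas phase, in electronic energy, between the separate, relaxed molecules of the two sides.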